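What becomes of this alpha-diazoimine, and what barrier does the step carry?

Start from the reaction as drawn: `COC(=O)[C:1](/[CH:7]=[N:2]/C(C)C)=[N+:5]=[N-:9]>>COC(=O)[c:1]1[cH:7][n:2](C(C)C)[n:9][n:5]1`. The step drawn here, read from left to right, is a ring closure of an alpha-diazoimine to a 1,2,3-triazole.

Look first at C1, which carries the methyl ester group and has two further neighbours. On one side lies the diazo group: C1 is doubly bonded to N5, N5 has a positive formal charge, and the end atom N9 has a negative one. On the other side lies C7, which bears one hydrogen and is doubly bonded to the imine nitrogen N2. N2 carries the isopropyl group. The reactant is an open chain running from N9 through N5, C1 and C7 to N2, and the new bond N2-N9 joins its two ends. The product is a five-membered ring with no formal charges, and N2 now bears three neighbours: C7, N9 and the isopropyl group. Written with localised bonds, the ring has N2-C7 and C1-N5 dropped to single bonds, and C7-C1 rises to a double bond.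

The geometries come from B3LYP-D3(BJ)/def2-SVP; the barriers, electronic energies in the gas phase, count from the reactant at its lowest located minimum. 7.1 kcal/mol at B3LYP-D3(BJ)/def2-SVP, 8.1 kcal/mol at B3LYP-D3(BJ)/def2-TZVP: this step's barrier moves by +1.0 kcal/mol between the two. The 80 steps of its class computed alike show +1.0 kcal/mol in the median for that change, eight of ten between +0.5 kcal/mol and +1.3 kcal/mol: this step lies inside that span. For a next step of this class computed alike, add the class's median to its barrier at B3LYP-D3(BJ)/def2-SVP and allow 0.5 kcal/mol either way for the barrier at B3LYP-D3(BJ)/def2-TZVP: it held in eight of ten or more of these steps. Left as it stands, this step's 7.1 kcal/mol at B3LYP-D3(BJ)/def2-SVP lies 1.0 kcal/mol from its barrier at B3LYP-D3(BJ)/def2-TZVP; once the median is added the distance is 0.0 kcal/mol (the sum: 8.1 kcal/mol): within the allowance. The 80 steps counted include this step.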